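`CN(C)C(=O)[CH:8]=[N+:2]=[N-:4].c1cc([C:3]#[CH:7])ccn1`

How high is the barrier when a diazo compound adds to this pyridyl alkyne, and what else shifts when the group on C8 is swapped?

Let us begin with the drawing and look at what sits on the reacting atoms. Here is the dimethylcarbamoyl member as a full reaction: `CN(C)C(=O)[CH:8]=[N+:2]=[N-:4].c1cc([C:3]#[CH:7])ccn1>>CN(C)C(=O)[C@H:8]1[N:2]=[N:4][CH:7]=[C:3]1c1ccncc1`. Read the diazo partner from its carbon end. C8 carries one hydrogen and the group that varies, and it is double-bonded to N2, which is joined in turn to the terminal N4. N2 bears the formal positive charge and N4 the formal negative charge. The alkyne partner, `[CH:7]#[C:3]c1ccncc1`, is the same in all four members. Its C3 carries the pyridine ring, attached at the ring carbon opposite the ring nitrogen, and its C7 carries a hydrogen at the open end of the triple bond.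

Now see which bonds must change. In every member C8-C3 forms and N4-C7 forms, and the reacting atoms C8, N2, N4, C7 and C3 make a ring of five atoms at the transition state. In the product C8 carries four single bonds, and C8-N2 drops to a single bond. The product is drawn with a double bond between N2 and N4 and a double bond between C3 and C7.

What differs is the group on C8, and that group stands directly on a reacting atom in all four cases. In the dimethylcarbamoyl member, C8 is bonded to a carbonyl carbon, and that carbon also bears a nitrogen with two methyl groups. The tert-butyl member, `CC(C)(C)[CH:8]=[N+:2]=[N-:4]`, joins C8 to a carbon that bears three methyl groups. The phenyl member, `[N-:4]=[N+:2]=[CH:8]c1ccccc1`, joins C8 to a carbon of a benzene ring. The 4-chlorophenyl member, `[N-:4]=[N+:2]=[CH:8]c1ccc(Cl)cc1`, has that ring again, with a chlorine on the ring carbon opposite the attachment. As drawn, then, the members fall into three sets: a carbonyl carbon on C8, a carbon with three methyl groups on C8, and a benzene ring on C8 for the remaining two.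

What would one predict from these drawings alone? The forecaster reasoned that the pyridyl ring on C3 would pull electron density out of the triple bond. It expected that the filled orbital of the diazo partner and the empty orbital of the alkyne would be the pairing that mattered. Whatever raised the energy of that filled orbital should lower the barrier, and whatever delocalised the dipole should raise it.

The dimethylcarbamoyl group should delocalise the negative charge of the dipole into the carbonyl and should lower the filled orbital markedly, so the forecaster expected that this member would have the highest barrier. It reasoned that the tert-butyl group would offer no conjugation to spread the charge of the dipole, so it expected that this member would have the lowest barrier. The phenyl ring should conjugate with the dipole and, the forecaster mistakenly thought, lower its filled orbital somewhat (conjugation with phenyl in fact raises that orbital), and it should also cost part of that conjugation as C8 became tetrahedral, so the forecaster expected that phenyl would come next above tert-butyl. The chlorine should withdraw inductively and should draw a little more density away from C8, so the forecaster expected that the 4-chlorophenyl member would sit just above phenyl.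

Now to the calculation. Unless the sentence names something else, read every energy as electronic energy at ωB97M-V/def2-TZVP on geometries from B3LYP-D3(BJ)/def2-SVP in the gas phase and every barrier as measured from the separated molecules.

The barriers come next. The blind forecast that the barriers would rise in the order the tert-butyl member, the phenyl member, the 4-chlorophenyl member and the dimethylcarbamoyl member holds as far as the calculation tells them apart: in rising order of the barrier in electronic energy above the separated molecules at ωB97M-V/def2-TZVP//B3LYP-D3(BJ)/def2-SVP in the gas phase: the tert-butyl member, 12.9 kcal/mol, and the phenyl member, 13.7 kcal/mol, and the 4-chlorophenyl member, 13.8 kcal/mol, about the same; the dimethylcarbamoyl member, 16.9 kcal/mol. These four barriers cover a range of 4.0 kcal/mol between the lowest and the highest value of the barrier in electronic energy above the separated molecules at ωB97M-V/def2-TZVP//B3LYP-D3(BJ)/def2-SVP in the gas phase in the series.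

Which other quantity changes from member to member along with them? Take the energy of the whole reaction, from the separate molecules to the finished ring. In rising order of the reaction energy in electronic energy between the separate, relaxed molecules of the two sides at ωB97M-V/def2-TZVP//B3LYP-D3(BJ)/def2-SVP in the gas phase: the tert-butyl member, -58.5 kcal/mol; the phenyl member, -53.4 kcal/mol, and the 4-chlorophenyl member, -53.3 kcal/mol, about the same; the dimethylcarbamoyl member, -50.0 kcal/mol.

Next comes the transition state itself, and how far the new bonds have got there. The bond orders are of Wiberg's kind, in the IAO basis and the charges are IAO charges, at B3LYP-D3(BJ)/def2-SVP. The transition state is early in all four members. The two forming bonds have made 30% of their change in bond order on average at the transition state of the dimethylcarbamoyl member, and the two forming bonds have made 27% of their change in bond order on average at the transition state of the tert-butyl member. The two forming bonds have made 28% of their change in bond order on average at the transition state of the phenyl member, and the two forming bonds have made 28% of their change in bond order on average at the transition state of the 4-chlorophenyl member.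

How evenly is the change shared between the two new bonds? In rising order of the synchronicity at the transition state: the 4-chlorophenyl member, 0.91, and the phenyl member, 0.92, and the dimethylcarbamoyl member, 0.94, about the same; the tert-butyl member, 1.00. N4-C7 and C8-C3 are about equally far along at the transition state of the dimethylcarbamoyl member, and N4-C7 and C8-C3 are about equally far along at the transition state of the tert-butyl member. At the transition state of the phenyl member, N4-C7 and C8-C3 are about equally far along, and N4-C7 and C8-C3 are about equally far along at the transition state of the 4-chlorophenyl member.

What about the charges at that point? Look at the alkyne partner to begin with. Its two reacting carbons show a charge of -0.06 e on C3 at the transition state of the dimethylcarbamoyl member and a charge of -0.20 e on C7. Next stand a charge of -0.08 e on C3 at the transition state of the tert-butyl member and a charge of -0.21 e on C7. Then come a charge of -0.06 e on C3 at the transition state of the phenyl member and a charge of -0.21 e on C7. Beside these stand a charge of -0.06 e on C3 at the transition state of the 4-chlorophenyl member and a charge of -0.21 e on C7.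

The diazo partner comes next, beginning with the carbon that carries the varied group. In rising order of the charge on C8 at the transition state: the dimethylcarbamoyl member, -0.18 e; the tert-butyl member, -0.13 e, and the 4-chlorophenyl member, -0.11 e, and the phenyl member, -0.11 e, about the same. At the terminal nitrogen, in rising order of the charge on N4 at the transition state: the tert-butyl member, -0.09 e, and the phenyl member, -0.08 e, and the 4-chlorophenyl member, -0.07 e, about the same; the dimethylcarbamoyl member, -0.04 e.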